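Which bonds are made and broken in `CC(C)Oc1ccc(-[c:5]2[n:1][n:4][n:7](C)[n:6]2)o1>>CC(C)Oc1ccc([C:5]#[N+:6][N-:7]C)o1.[N:1]#[N:4]`, and how does this step look from one calculation to the next?

The bonds to name are C5-N1 and N7-N4, and both break. The step drawn here, read from left to right, is a loss of dinitrogen from a 2-substituted tetrazole to a nitrile imine.

The left side is one molecule, built on a five-membered tetrazole ring of four nitrogens and one carbon, running C5, N1, N4, N7, N6 and back to C5. A methyl group sits on N7. N1, N4 and N6 carry no substituent. The group on C5 is a furan ring, attached through a carbon next to the ring oxygen. The other carbon next to that oxygen bears an isopropoxy group.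

On the right, no pair of atoms is newly joined: N4-N1, C5-N6 and N6-N7 are bonds on the left as well. The right side holds two separate molecules. One is dinitrogen, made of N1 and N4 alone, with N4-N1 drawn as a triple bond. The other is an open chain carrying everything else: the furan ring on C5, C5-N6 drawn as a triple bond, N6 bonded to N7, and the methyl group on N7. In this chain N6 bears a formal positive charge and N7 a formal negative charge, and the molecule as a whole is neutral.

The geometries come from B3LYP-D3(BJ)/def2-SVP and stay the same at both levels; the comparison is of electronic energies in the gas phase; reaction energies are differences between the separate, relaxed molecules of the two sides. This step's reaction energy is 22.9 kcal/mol at B3LYP-D3(BJ)/def2-SVP and 15.7 kcal/mol at B3LYP-D3(BJ)/def2-TZVP; the shift is -7.2 kcal/mol. In this class, with 274 steps counted, the shift has a median of -7.1 kcal/mol, eight of ten from -7.6 kcal/mol to -6.4 kcal/mol; among those counted, this step lies inside that span. For a further step of this class, its reaction energy at B3LYP-D3(BJ)/def2-SVP less 7.1 kcal/mol stands for the one at B3LYP-D3(BJ)/def2-TZVP, allowing 0.7 kcal/mol, as far as that span reaches from the median; what the margin covers is the shift's spread among the counted steps, not the error of either level. For this step the rule yields 22.9 kcal/mol less 7.1 kcal/mol, that is 15.8 kcal/mol; at B3LYP-D3(BJ)/def2-TZVP the calculation gives 15.7 kcal/mol, 0.1 kcal/mol away, inside the margin.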